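Student: How high is the barrier when the cyanate `N#COC/C=C/Oc1ccccc1` rearranges to the isocyanate `C=C[C@@H](N=C=O)Oc1ccccc1`, and what does its transition state look like?

Tutor: Let me begin with somebody who saw only the two drawings. The forecaster thought at once of a single shift through a closed loop of the reacting atoms. The forecaster reasoned that the cumulated isocyanate group would be considerably more stable than the cyanate. It reasoned that the step should therefore release much energy, and that the transition state should lie closer to the reactant than to the product. Next the forecaster pictured some charge separation at the transition state, with the allyl part expected to be slightly positive and the departing group expected to be slightly negative. In the forecaster's view the aryloxy oxygen on the receiving carbon should steady that positive character, and it thought that this would bring the barrier down somewhat against an unsubstituted case. The forecaster argued that the same group would leave the attack of nitrogen less developed, so the new contact was expected to be long. The forecaster concluded that cleavage of the old bond should be somewhat more developed. The forecaster judged shifts of this kind to be easy by nature, on the mistaken ground that the linear cyanate carbon should let the atoms close the loop without effort, when in fact the linear group has to bend to close it.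

Now read the drawings yourself with the labels, `c1ccc(O/[CH:6]=[CH:2]/[CH2:3][O:9][C:4]#[N:8])cc1>>c1ccc(O[C@H:6]([N:8]=[C:4]=[O:9])[CH:2]=[CH2:3])cc1`. N8-C6 forms. O9-C3 breaks. C3-C2 rises to a double bond and C2-C6 drops to a single bond, while O9-C4 rises to a double bond and C4-N8 drops from a triple to a double bond. At the saddle point the reacting atoms form a ring of six atoms.

Take the geometry of that ring, starting with the new contact. The optimised saddle point has N8-C6 measuring 2.60 Å at the transition state, against N8-C6 measuring 1.44 Å at the product end of the path. The blind forecast of 2.35 Å for N8-C6 at the transition state was 0.25 Å too short. The departing oxygen comes next: the structure shows O9-C3 measuring 2.10 Å, against O9-C3 measuring 1.50 Å at the reactant end of the path. On this distance, the blind forecast of 2.00 Å for O9-C3 at the transition state was 0.10 Å too short, which counts as a hit.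

How far has each bond come? A word on the measures: the bond orders are of Wiberg's kind, in the IAO basis and the charges are IAO charges, at B3LYP-D3(BJ)/def2-SVP. By that count N8-C6 stands at 12% of its change in bond order at the transition state, and O9-C3 stands at 65% of its change in bond order. In addition, on average the two forming and breaking bonds stand at 38% of their change in bond order. As for where the saddle point lies on the path, the blind forecast that the transition state would be early holds: the transition state is early.

That leaves your question about the height. For the energies, the level is ωB97M-V/def2-TZVP//B3LYP-D3(BJ)/def2-SVP in the gas phase and the energies are given in electronic energy, unless something else is named; a barrier is counted from the reactant at its lowest located minimum. The overall change is a reaction energy of -24.8 kcal/mol in electronic energy between the separate, relaxed molecules of the two sides at ωB97M-V/def2-TZVP//B3LYP-D3(BJ)/def2-SVP in the gas phase. The climb to the saddle point comes out as a 14.2 kcal/mol barrier in electronic energy above the reactant at its lowest located minimum at ωB97M-V/def2-TZVP//B3LYP-D3(BJ)/def2-SVP in the gas phase. The blind forecast of 22.0 kcal/mol for the barrier in electronic energy above the reactant at its lowest located minimum at ωB97M-V/def2-TZVP//B3LYP-D3(BJ)/def2-SVP in the gas phase was 7.8 kcal/mol too high.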